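How do I read this step, `[BH3-:1][NH3+:6].C[C@@H](c1ccccn1)[CH:4]=[O:2]>>[BH2:1][NH2:6].C[C@@H](c1ccccn1)[CH2:4][OH:2]`: which bonds change, and how high is the barrier?

Good question, and the labels will carry us through it. Begin with the bonds that have to be made and broken. On the left H6 sits on N6 and H1 sits on B1. On the right the former H6 sits on O2 and the former H1 sits on C4. So H6-N6 breaks and B1-H1 breaks, while H6-O2 forms and H1-C4 forms: two bonds are lost and two new ones appear. Each hydrogen swaps one partner for another. C4 is the carbonyl carbon and O2 its oxygen, and C4-O2 drops to a single bond, as the drawing shows. B1 is the boron and N6 the nitrogen of the amine borane; these two atoms stay bonded to each other on both sides, and each keeps two further hydrogens. The methyl group and the six-membered ring with its one nitrogen stand unchanged on both sides.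

The step drawn here, read from left to right, is a transfer of two hydrogens from an amine borane to a carbonyl group.

Two conventions come next, and they hold for the rest of this answer. Unless something else is named, an energy here is an electronic energy at B3LYP-D3(BJ)/def2-SVP in the gas phase, and a barrier is counted from the complex of the two partners. Charges are IAO charges and bond orders are Wiberg bond orders in the IAO basis.

Now keep your eye on H6, which has to go from N6 to O2, and on H1, which has to go from B1 to C4. 25% into the stretch of the path in which the bonds change, the electronic energy at B3LYP-D3(BJ)/def2-SVP in the gas phase stands at 5.3 kcal/mol above the complex of the two partners; H6-O2 is 1.59 Å long (bond order 0.13), H1-C4 is 1.69 Å long (0.18), H6-N6 is 1.05 Å long (0.76), B1-H1 is 1.26 Å long (0.76).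

Where does the transition state lie? The transition state comes at 43% of the stretch of the path in which the bonds change. Judged by how far the bond changes have come at the transition state, 37% on average (under 40% early, over 60% late), the transition state is early; the per cent of the stretch says where it lies on the way, which is another measure.

How high is it? The calculation finds a barrier in electronic energy above the complex of the two partners at B3LYP-D3(BJ)/def2-SVP in the gas phase that comes to 7.4 kcal/mol. Beside that stands a barrier in electronic energy above the complex of the two partners at ωB97M-V/def2-TZVP//B3LYP-D3(BJ)/def2-SVP in the gas phase that comes to 11.4 kcal/mol.

Do the two bonds at H6 change together or one after the other? Along the path H6-O2 and H6-N6 change together. At the transition state, H6-O2 and H6-N6 are about equally far along.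

And how do B1-H1 and H1-C4 stand at the transition state? At the transition state, B1-H1 and H1-C4 are about equally far along.

How does B1-H1 stand against the two bonds at H6 there? B1-H1 is further along than H6-O2 at the transition state, and B1-H1 is further along than H6-N6 at the transition state.

Stay with the same four bonds, H6-O2, H1-C4, H6-N6 and B1-H1, for one more look along the path. 95% into the stretch of the path in which the bonds change, the electronic energy at B3LYP-D3(BJ)/def2-SVP in the gas phase stands at 14.0 kcal/mol below the complex of the two partners; H6-O2 is 0.97 Å long (bond order 0.79), H1-C4 is 1.11 Å long (0.88), H6-N6 is 1.84 Å long (0.09), B1-H1 is 1.96 Å long (0.06).

In the calculation, the point at 95% of that stretch is not the path's end: its energy stands 6.5 kcal/mol above the minimum at the product end of the path. The computed step has a -20.5 kcal/mol reaction energy in electronic energy between the minima at the two ends of the path at B3LYP-D3(BJ)/def2-SVP in the gas phase.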